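Start with what you can read off the drawing: `CC(=O)O[c:5]1nc[cH:6][n:2][n:1]1.CS[C:3]#[CH:9]>>CS[c:3]1[cH:6]cn[c:5](OC(C)=O)[cH:9]1.[N:2]#[N:1]`. Look at the six-membered ring on the left. C5 carries the acetoxy group through its oxygen and is bonded to N1. C6 carries a hydrogen and is bonded to N2, and N1 and N2 are bonded to each other. Now the partner: C3 of the alkyne carries the methylthio group through sulfur, and C9 carries a hydrogen. Which bonds must change? C5-C9 and C6-C3 form, C5-N1 and N2-C6 break, and N1 and N2 leave as dinitrogen. In the new ring, you find the acetoxy group on C5 and the methylthio group on C3. As drawn, from left to right, this step is a Diels-Alder reaction of a triazine or pyridazine with an alkyne in which dinitrogen leaves in the same kinetic step. From the saddle point the path followed at this level leads down to the aromatic ring and dinitrogen and passes the bicyclic adduct's geometry without stopping at a minimum.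

Where was the saddle point found? Its geometry and the minima on both sides were optimised at B3LYP-D3(BJ)/def2-SVP in the gas phase. Every other level you meet here is a single point on those geometries. Two things are open for you now. What does a change of level do to the barrier? And how high is the barrier at each level? One convention before any energy: unless something else is named, an energy here is an electronic energy at B3LYP-D3(BJ)/def2-SVP in the gas phase and a barrier is counted from the separated molecules.

Take the changes of level in turn, beginning with the dispersion term: at B3LYP-D3(BJ)/def2-SVP, in electronic energy, the D3(BJ) dispersion term lowers the barrier, counted from the separated molecules, by 9.3 kcal/mol. Now compare each further level with the geometry's own. Here is the next one: from B3LYP-D3(BJ)/def2-SVP to M06-2X/6-31G(d)//B3LYP-D3(BJ)/def2-SVP the barrier, counted from the separated molecules, moves by 0.5 kcal/mol: the two values count as about the same; both barriers are in electronic energy in the gas phase. What about the one after it? From B3LYP-D3(BJ)/def2-SVP to PBE0-D3(BJ)/def2-TZVP//B3LYP-D3(BJ)/def2-SVP the barrier, counted from the separated molecules, moves by 0.2 kcal/mol: the two values count as about the same; both barriers are in electronic energy in the gas phase. And the last? From B3LYP-D3(BJ)/def2-SVP to ωB97X-D/6-311+G(d,p)//B3LYP-D3(BJ)/def2-SVP the barrier, counted from the separated molecules, rises by 6.1 kcal/mol; both barriers are in electronic energy in the gas phase.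

Now you can look at the barriers themselves. Level after level on the same structures (the saddle point and the minima on both sides, from B3LYP-D3(BJ)/def2-SVP), the barrier in electronic energy above the separated molecules in the gas phase reads 18.7 kcal/mol at B3LYP-D3(BJ)/def2-SVP, 28.0 kcal/mol at B3LYP/def2-SVP, 19.2 kcal/mol at M06-2X/6-31G(d), 18.5 kcal/mol at PBE0-D3(BJ)/def2-TZVP and 24.8 kcal/mol at ωB97X-D/6-311+G(d,p).

What about the two ends of the path, taken as separate molecules? Begin at the geometry's own level, with a reaction energy of -102.6 kcal/mol between the separate, relaxed molecules of the two sides, in electronic energy at B3LYP-D3(BJ)/def2-SVP in the gas phase. Without the dispersion term, the calculation has a reaction energy of -98.8 kcal/mol between the separate, relaxed molecules of the two sides, in electronic energy at B3LYP/def2-SVP//B3LYP-D3(BJ)/def2-SVP in the gas phase. The next level brings a reaction energy of -103.9 kcal/mol between the separate, relaxed molecules of the two sides, in electronic energy at M06-2X/6-31G(d)//B3LYP-D3(BJ)/def2-SVP in the gas phase. After it comes a reaction energy of -101.6 kcal/mol between the separate, relaxed molecules of the two sides, in electronic energy at PBE0-D3(BJ)/def2-TZVP//B3LYP-D3(BJ)/def2-SVP in the gas phase. The last level you have met brings a reaction energy of -102.6 kcal/mol between the separate, relaxed molecules of the two sides, in electronic energy at ωB97X-D/6-311+G(d,p)//B3LYP-D3(BJ)/def2-SVP in the gas phase.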